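The bonds at stake can be read from `CC(C)[C:9](C)=[C:8]=O.CCC[CH:7]=[O:1]>>CCC[C@H:7]1[C@@:9](C)(C(C)C)[C:8](=O)[O:1]1`: C9-C7 and C8-O1 form, and C9-C8 and C7-O1, both double as drawn, each drop to a single bond. One molecule is a ketene. Its central carbon, C8, is double-bonded to C9 on one side and to an unlabelled oxygen atom on the other. Its end carbon, C9, bears a methyl group and an isopropyl group, the latter joined through the carbon that carries its two methyl groups. The other molecule is butanal. Its carbonyl carbon, C7, is double-bonded to O1 and bears a hydrogen atom and a straight propyl chain. Among the four reacting atoms, C7 alone carries a hydrogen. The product holds a new four-membered ring with one oxygen atom in it, a cyclic ester. C8 now bears the ring oxygen O1 beside its carbonyl oxygen, C9 has four carbon neighbours, and C7 bears O1, C9, the propyl chain and its hydrogen. The drawn product fixes a configuration at C7 and at C9. We have computed 43 reactions of this reaction's class ourselves and counted them into a card (the numbers of one class's reactions, counted together); as drawn, each of them is a [2+2] cycloaddition of a ketene with a carbonyl compound to a beta-lactone; without exception they pair dichloroketene, or a ketene with a methyl group and a further group on its end carbon, with an aliphatic aldehyde. A barrier counts from the separated molecules; all energies are electronic, at ωB97M-V/def2-TZVP//B3LYP-D3(BJ)/def2-SVP in the gas phase. On the card the middle eight tenths of the barriers run from 14.8 kcal/mol to 26.1 kcal/mol, around a median of 20.5 kcal/mol. The card checks itself: one member is left out and estimated by the median of the rest, and so each in turn; the mean miss is 3.4 kcal/mol, and 37% of the members are met within two kcal/mol. Left out in its turn, this reaction is given 20.3 kcal/mol. This reaction's calculated barrier is 26.2 kcal/mol. The range of eight in ten of the card's barriers has this one at its upper edge, within 0.1 kcal/mol of that end. 5.9 kcal/mol too low: so the estimate came out, a miss larger than the card's mean error of 3.4 kcal/mol. At the saddle point, the card has C9-C7 between 2.11 Å and 2.60 Å in eight of ten reactions and estimates 2.39 Å; calculated: 2.36 Å; the card has C8-O1 between 1.58 Å and 2.08 Å in eight of ten reactions and estimates 1.86 Å; calculated: 1.80 Å.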